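Look at what sits on the reacting atoms in `CC(=O)O[C:8]([CH:2]=[CH2:5])=[CH2:4].Clc1ccccc1[CH:6]=[O:3]>>CC(=O)O[C:8]1=[CH:2][CH2:5][O:3][C@H:6](c2ccccc2Cl)[CH2:4]1`. C4 and C5 are the two methylene ends of the diene, and each carries only hydrogens. Their neighbours differ: C8, next to C4, bears the acetoxy group through its oxygen, while C2, next to C5, bears a hydrogen. On the other partner, C6 is the aldehyde carbon, double-bonded to O3. It bears a hydrogen and a benzene ring whose chlorine stands on the ring carbon next to the one bonded to C6.

What has to change? Two bonds form, C4-C6 and C5-O3. C6-O3 drops to a single bond, C4-C8 drops to a single bond, C2-C5 drops to a single bond, and C8-C2 rises to a double bond.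

The step drawn here, read from left to right, is a hetero-Diels-Alder reaction of a diene with a heterodienophile.

The saddle point and the minima on both sides were optimised at B3LYP-D3(BJ)/def2-SVP, and the other levels are single points on those geometries. At the saddle point the reacting atoms form a ring of six atoms, and the shape is endo.

A barrier is always a barrier at some level, so a careful reader asks two things. What does each other level do to the number, and what is the number at each level? Unless the sentence names something else, read every energy as electronic energy at B3LYP-D3(BJ)/def2-SVP in the gas phase and every barrier as measured from the separated molecules.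

Take the shifts before the barriers. From B3LYP-D3(BJ)/def2-SVP to M06-2X/6-311+G(d,p)//B3LYP-D3(BJ)/def2-SVP the barrier, counted from the separated molecules, rises by 4.0 kcal/mol; both barriers are in electronic energy in the gas phase. And the remaining level? From B3LYP-D3(BJ)/def2-SVP to ωB97X-D/6-311+G(d,p)//B3LYP-D3(BJ)/def2-SVP the barrier, counted from the separated molecules, rises by 5.4 kcal/mol; both barriers are in electronic energy in the gas phase.

Those are differences, and they leave open how high the barrier stands at each level. In the calculation, the barrier in electronic energy above the separated molecules in the gas phase, always with the saddle point and the minima on both sides as optimised at B3LYP-D3(BJ)/def2-SVP, comes to 14.2 kcal/mol at B3LYP-D3(BJ)/def2-SVP, 18.2 kcal/mol at M06-2X/6-311+G(d,p) and 19.6 kcal/mol at ωB97X-D/6-311+G(d,p).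

What of the other end of the path, the reaction energy at each level? The optimised structures give a -26.0 kcal/mol reaction energy between the separate, relaxed molecules of the two sides, in electronic energy at B3LYP-D3(BJ)/def2-SVP in the gas phase. Next comes a -28.6 kcal/mol reaction energy between the separate, relaxed molecules of the two sides, in electronic energy at M06-2X/6-311+G(d,p)//B3LYP-D3(BJ)/def2-SVP in the gas phase. Then stands a -26.9 kcal/mol reaction energy between the separate, relaxed molecules of the two sides, in electronic energy at ωB97X-D/6-311+G(d,p)//B3LYP-D3(BJ)/def2-SVP in the gas phase.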